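The alkyne `C[Si](C)(C)OC[C:9]#[CH:3]` is a trimethylsilyl ether of propargyl alcohol: its terminal carbon C3 bears one hydrogen, and its internal carbon C9 bears a methylene group whose oxygen carries the silyl group. The partner `C[S:8][OH:2]` is methanesulfenic acid, in which S8 bears a methyl group and O2, and O2 bears H2. On the right stands `C[Si](C)(C)OC/[CH:9]=[CH:3]/[S@@:8](C)=[O:2]`. The step drawn here, read from left to right, is a syn addition of a sulfenic acid to an alkyne over five centres, giving the vinyl sulfoxide.

In the product, C3-S8 is a new bond, joining the terminal alkyne carbon to sulfur, and C9-H2 is a new bond at the internal carbon. O2-H2 is gone: H2 passes from O2 to C9. C9-C3, a triple bond in the alkyne, is a double bond in the product. C3 now carries its own hydrogen and sulfur, and C9 carries the former H2 and the methylene group. Across the double bond, S8 and the methylene group are drawn trans, which places S8 and H2 on the same side. S8 bears the methyl group, C3 and O2, with the sulfur-oxygen link drawn double where the acid has it single, and the product is drawn with one defined configuration at S8.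

Reaction energies are differences between the separate, relaxed molecules of the two sides; electronic energies in the gas phase are used throughout; the geometries come from B3LYP-D3(BJ)/def2-SVP and stay the same at both levels. For this step the calculation gives a reaction energy of -28.9 kcal/mol at M06-2X/def2-TZVP and of -31.8 kcal/mol at ωB97M-V/def2-TZVP; the shift is -2.9 kcal/mol. In this class, with 289 steps counted, shifts run from -3.4 kcal/mol to -2.6 kcal/mol in eight cases of ten, with a median of -2.9 kcal/mol; this step is among those counted and lies inside that span. With a further step of this class in hand, take 2.9 kcal/mol off its reaction energy at M06-2X/def2-TZVP to estimate the one at ωB97M-V/def2-TZVP; 0.5 kcal/mol is the margin, that span's farthest reach from its median; such a margin covers the move from one level to the other and says nothing of the error left at the second. On this step -28.9 kcal/mol less 2.9 kcal/mol gives -31.8 kcal/mol, which is the value computed at ωB97M-V/def2-TZVP to the tenth.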